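`CCC[NH2+:9][C@@:8](c1c(ccc([C@H](C)O)c1C)NS(=O)(c1ccc(cc1)F)=O)(OC)[O-:4].[nH:10]1[c:11](cccc1)=[O:3]`

What happens when this substrate meets the pyridone, and how large is the barrier?

Begin with the groups on the reacting atoms. In the substrate, C8 carries the negatively charged oxygen O4, a methoxy group, a substituted benzene ring and the positively charged nitrogen N9, and N9 bears a propyl group and the proton H9. In the pyridone, N10 carries the proton H10 and stands next to C11, which bears the oxygen O3. Here is the reaction as drawn: `CCC[NH2+:9][C@@:8](c1c(ccc([C@H](C)O)c1C)NS(=O)(c1ccc(cc1)F)=O)(OC)[O-:4].[nH:10]1[c:11](cccc1)=[O:3]>>c1cc(ccc1S(=O)(=O)Nc1ccc([C@H](C)O)c(C)c1[C@:8](OC)([OH:4])[NH:9]CCC)F.[n:10]1[c:11]([OH:3])cccc1`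

Two bonds form, O4-H10 and H9-O3, and two break, N9-H9 and N10-H10. In kind, the step is a proton relay through 2-pyridone that turns a zwitterionic tetrahedral adduct into the neutral form. In the products, N9 and O4 carry no formal charge, and the ring bears a hydroxyl group at C11.

What could one foresee from the drawing? The forecaster reasoned that an alkoxide beside an ammonium would sit very high in energy. It reasoned that cancelling those charges would release a large amount of energy. The forecaster judged that the reactant would lie in a shallow well. The forecaster inferred its figure for the barrier from these points. The forecaster concluded that a step so strongly downhill should have a transition state early with respect to H9. It expected H9 to stay closer to N9 than to O3, with N9-H9 moderately stretched. It expected a short H9-O3 contact too, since the two heavy atoms should be drawn together.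

Now the structures themselves. Take H10: the reactant has an N10-H10 length of 1.05 Å at the reactant end. At the saddle point the optimised structure has an N10-H10 length of 1.33 Å in the transition state and O4-H10 measuring 1.16 Å at the saddle point. The product has O4-H10 at 0.99 Å at the product end.

Turn to H9, where the reactant has N9-H9 at 1.04 Å at the start of the path. The saddle point has N9-H9 at 1.11 Å at the saddle point beside H9-O3 of length 1.45 Å in the transition state. The forecast of 1.18 Å for N9-H9 ended up 0.07 Å too long. On the contact with O3, the guess of 1.38 Å for H9-O3 proved 0.07 Å too short. The product has H9-O3 of length 1.00 Å at the path's product end.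

Lengths are one measure, and bond orders are another. Wiberg bond orders come from GFN2-xTB. Around H10 the saddle point shows a bond order of 0.49 for O4-H10 at the saddle point and a bond order of 0.37 for N10-H10. Around H9 it shows a bond order of 0.21 for H9-O3 and a bond order of 0.67 for N9-H9. The two carbon-oxygen bonds have a bond order of 1.13 for C8-O4 and a bond order of 1.37 for O3-C11.

So how high does the barrier lie? The neural network potential OrbMol v2 gave the structures and energies. Counting starts at the minimum on the reactant side, with gas-phase electronic energy, unless noted; in that minimum the molecules form a single complex. The computation shows a 4.0 kcal/mol barrier. The blind forecast of 3.0 kcal/mol for the barrier lay 1.0 kcal/mol too low. For the step as a whole there is a reaction energy that comes to -4.5 kcal/mol from start to end of the path, where the products remain together as one complex. The path was followed from a single starting conformer. The potential was built to copy ωB97M-V with def2-TZVPD. A shift fitted to DFT on like steps lowered the energy of the saddle point by three tenths of a kcal/mol.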